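Bonds to track in `C/[CH:5]=[CH:6]/[CH:7]=[C:9](/Cl)[CH3:4]>>C[CH2:5]/[CH:6]=[CH:7]\[C:9](Cl)=[CH2:4]`: H4-C5 has to form and H4-C4 has to break. H4 starts on the methyl carbon C4, which is attached to C9, the carbon that carries the chlorine. It has to end up on C5, the alkene carbon that bears the other methyl group, at the opposite end of the four-carbon chain C9, C7, C6, C5. Reading the drawn product against the reactant: C4-C9 rises to a double bond, C7-C6 rises to a double bond, C9-C7 drops to a single bond and C6-C5 drops to a single bond. The chlorine stays on C9 throughout.

As drawn, from left to right, this step is a [1,5]-sigmatropic hydrogen shift.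

The saddle point and the minima on both sides were optimised at B3LYP-D3(BJ)/def2-SVP, and every other level in these notes is a single point on those structures. Things to pin down for later: how high is the barrier, how large is the reaction energy, and how far does each number differ from level to level?

The level is B3LYP-D3(BJ)/def2-SVP in the gas phase, the energies are given in electronic energy and a barrier is counted from the reactant at its lowest located minimum, unless something else is named. For moving H4 from C4 to C5 the calculation arrives at a barrier of 39.3 kcal/mol at B3LYP-D3(BJ)/def2-SVP in the gas phase, in electronic energy, above the reactant at its lowest located minimum. The whole step carries a reaction energy of 7.1 kcal/mol at B3LYP-D3(BJ)/def2-SVP in the gas phase, in electronic energy, between the reactant and the product, each at its lowest located minimum. This pair is my reference for every shift below.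

Now the single points, taken name by name. The first entry in my notes is a barrier of 40.8 kcal/mol at B3LYP/def2-SVP//B3LYP-D3(BJ)/def2-SVP in the gas phase, in electronic energy, above the reactant at its lowest located minimum. Its companion for the two ends of the step is a reaction energy of 8.4 kcal/mol at B3LYP/def2-SVP//B3LYP-D3(BJ)/def2-SVP in the gas phase, in electronic energy, between the reactant and the product, each at its lowest located minimum. In electronic energy in the gas phase, the change from B3LYP-D3(BJ)/def2-SVP to B3LYP/def2-SVP//B3LYP-D3(BJ)/def2-SVP raises the barrier, counted from the reactant at its lowest located minimum, by 1.5 kcal/mol.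

Another basis set comes next, with a barrier of 42.1 kcal/mol at B3LYP/6-31G(d)//B3LYP-D3(BJ)/def2-SVP in the gas phase, in electronic energy, above the reactant at its lowest located minimum. Beside it I write down a reaction energy of 9.8 kcal/mol at B3LYP/6-31G(d)//B3LYP-D3(BJ)/def2-SVP in the gas phase, in electronic energy, between the reactant and the product, each at its lowest located minimum. In electronic energy in the gas phase, the change from B3LYP-D3(BJ)/def2-SVP to B3LYP/6-31G(d)//B3LYP-D3(BJ)/def2-SVP raises the barrier, counted from the reactant at its lowest located minimum, by 2.8 kcal/mol.

Then a third basis set enters the notes, with a barrier of 40.6 kcal/mol at B3LYP-D3(BJ)/def2-TZVP//B3LYP-D3(BJ)/def2-SVP in the gas phase, in electronic energy, above the reactant at its lowest located minimum. The two ends of the step come with a reaction energy of 8.0 kcal/mol at B3LYP-D3(BJ)/def2-TZVP//B3LYP-D3(BJ)/def2-SVP in the gas phase, in electronic energy, between the reactant and the product, each at its lowest located minimum. In electronic energy in the gas phase, the change from B3LYP-D3(BJ)/def2-SVP to B3LYP-D3(BJ)/def2-TZVP//B3LYP-D3(BJ)/def2-SVP raises the barrier, counted from the reactant at its lowest located minimum, by 1.3 kcal/mol.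

Now a different functional on the home basis set, which gives a barrier of 37.8 kcal/mol at PBE0-D3(BJ)/def2-SVP//B3LYP-D3(BJ)/def2-SVP in the gas phase, in electronic energy, above the reactant at its lowest located minimum. For the ends I note a reaction energy of 7.8 kcal/mol at PBE0-D3(BJ)/def2-SVP//B3LYP-D3(BJ)/def2-SVP in the gas phase, in electronic energy, between the reactant and the product, each at its lowest located minimum. In electronic energy in the gas phase, the change from B3LYP-D3(BJ)/def2-SVP to PBE0-D3(BJ)/def2-SVP//B3LYP-D3(BJ)/def2-SVP lowers the barrier, counted from the reactant at its lowest located minimum, by 1.5 kcal/mol.

The last entry is a barrier of 42.1 kcal/mol at ωB97X-D/def2-TZVP//B3LYP-D3(BJ)/def2-SVP in the gas phase, in electronic energy, above the reactant at its lowest located minimum. It comes paired with a reaction energy of 8.2 kcal/mol at ωB97X-D/def2-TZVP//B3LYP-D3(BJ)/def2-SVP in the gas phase, in electronic energy, between the reactant and the product, each at its lowest located minimum. In electronic energy in the gas phase, the change from B3LYP-D3(BJ)/def2-SVP to ωB97X-D/def2-TZVP//B3LYP-D3(BJ)/def2-SVP raises the barrier, counted from the reactant at its lowest located minimum, by 2.8 kcal/mol.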